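Which bonds change in `N#C[C:4]#[N+:9][O-:1].C/[CH:7]=[CH:5]\C#N>>C[C@@H:7]1[C:4](C#N)=[N:9][O:1][C@@H:5]1C#N`, and how far does the result for this step depend on the method used?

As drawn, from left to right, this step is a 1,3-dipolar cycloaddition of a nitrile oxide to an alkene. Two new bonds have to be made, C4-C7 and O1-C5. C4-N9 is drawn triple on the left and double on the right, and C7-C5 drops to a single bond.

Now the molecules themselves. The first reactant, `N#C[C:4]#[N+:9][O-:1]`, is an open chain: a cyano group on C4, C4 joined to N9, and N9 joined to O1. N9 bears a formal positive charge and O1 a formal negative one. The second reactant, `C/[CH:7]=[CH:5]\C#N`, is an open-chain alkene. C7 carries a methyl group and a hydrogen, C5 carries a cyano group and a hydrogen, and the methyl and cyano groups are drawn cis across the double bond.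

The right side holds one molecule, `C[C@@H:7]1[C:4](C#N)=[N:9][O:1][C@@H:5]1C#N`. Its five-membered ring runs from C4 to C7, on to C5, then O1, then N9 and back to C4. No atom of this product carries a formal charge, and C7 and C5 are both drawn as stereocentres.

Each reaction energy is taken between the separate, relaxed molecules of the two sides; only the level of the energy changes: the geometries are those of B3LYP-D3(BJ)/def2-SVP; electronic energies in the gas phase are used throughout. The reaction energy of this step is -32.1 kcal/mol at B3LYP-D3(BJ)/def2-SVP, -43.4 kcal/mol at ωB97M-V/def2-TZVP; that is a shift of -11.3 kcal/mol. In this class, with 1,539 steps counted, the same change of level shifts the reaction energy by -7.2 kcal/mol in the median, by -9.6 kcal/mol to -5.8 kcal/mol in eight of ten; among those counted, this step lies under that span. Given a further step of the class, the class's rule gives its reaction energy at ωB97M-V/def2-TZVP as the one at B3LYP-D3(BJ)/def2-SVP less 7.2 kcal/mol, usually to within 2.4 kcal/mol, that span's farthest reach from its median; it is the shift's spread that the margin measures: how near either level comes to the true value is another matter. On this step: -32.1 kcal/mol less 7.2 kcal/mol gives -39.3 kcal/mol; at ωB97M-V/def2-TZVP the calculation gives -43.4 kcal/mol, a gap of 4.1 kcal/mol, outside the margin.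

How often such an estimate holds was counted on some computed cases of the class; for further cases it may hold less often.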